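`C/[CH:6]=[S+:4]/[O-:8].CO[CH:5]=[CH2:3]`

Take five atoms, C3, C5, O8, S4 and C6, and follow them round: they are the ring in which the bonds of this step change. Here is the whole reaction, with the labels you will need: `C/[CH:6]=[S+:4]/[O-:8].CO[CH:5]=[CH2:3]>>CO[C@@H:5]1[O:8][S:4][C@H:6](C)[CH2:3]1`. Where do these five atoms come from? Three of them belong to `C/[CH:6]=[S+:4]/[O-:8]`. In that molecule C6 carries a methyl group and a hydrogen and is double-bonded to S4, and S4 carries O8, with a formal positive charge on the sulfur and a formal negative charge on the oxygen. The other two belong to `CO[CH:5]=[CH2:3]`, where C5 carries the methoxy group and is double-bonded to the methylene end, C3.

Now look at the product, `CO[C@H:5]1[CH2:3][C@@H:6](C)[S:4][O:8]1`. Go round its ring with me: C5 to O8, O8 to S4, S4 to C6, C6 to C3, and C3 back to C5. It is a five-membered ring with sulfur and oxygen as neighbours, the methyl group on C6 and the methoxy group on C5. What has to happen to get there? Two bonds form. C6-C3 is a new bond between the two carbons, and O8-C5 is a new bond between the oxygen and the methoxy carbon. C6-S4 drops to a single bond, and so does C3-C5. The formal charges on S4 and O8 are gone from the drawing of the product.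

That leaves you three questions to carry along the path. Where does the transition state lie? How high is it? And do the two new bonds change together, or one after the other?

You need two conventions from here on. Barriers are counted from the complex of the two partners; unless something else is named they are given in electronic energy, in the gas phase, at B3LYP-D3(BJ)/def2-SVP. Also, by bond order is meant the Wiberg bond order in the IAO basis.

Now walk from the reactant end, and keep your eye on the two gaps that must close, the one between C6 and C3 and the one between O8 and C5. At 25% of the stretch of the path in which the bonds change the electronic energy at B3LYP-D3(BJ)/def2-SVP in the gas phase is 9.6 kcal/mol above the complex of the two partners, with C6-C3 at 2.26 Å (bond order 0.30), O8-C5 at 2.55 Å (0.13).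

So where is the transition state? The transition state comes at 33% of the stretch of the path in which the bonds change. The structure there has the endo shape. How should you place it on the path? Judged by how far the bond changes have come, the transition state is early.

And how high is it? The climb comes out as a 10.3 kcal/mol barrier in electronic energy above the complex of the two partners at B3LYP-D3(BJ)/def2-SVP in the gas phase. Beside it stands an 18.0 kcal/mol barrier in electronic energy above the complex of the two partners at ωB97M-V/def2-TZVP//B3LYP-D3(BJ)/def2-SVP in the gas phase.

Go on past the transition state toward the product end. Look again at the same two new bonds, and read off the energy there as well. At 76% of the stretch of the path in which the bonds change the electronic energy at B3LYP-D3(BJ)/def2-SVP in the gas phase is 12.3 kcal/mol below the complex of the two partners, with C6-C3 at 1.59 Å (bond order 0.95), O8-C5 at 1.97 Å (0.60).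

That brings you to the last question: together, or one after the other? Start with the shape of the whole change. Along the path the bonds change in one stage. Then take the new bonds one at a time. C6-C3 reaches half of its change at 38% of the stretch of the path in which the bonds change. O8-C5 reaches half of its change at 65% of that stretch. Along the path O8-C5 lags behind C6-C3.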